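Two bonds at the silicon atom have to be made and broken in `C[C:5](=[O:6])[C@H:7](C1CC1)[Si:3](C)(C)C>>C/[C:5]([O:6][Si:3](C)(C)C)=[CH:7]\C1CC1`. Si3-O6 forms. Si3-C7 breaks. The step drawn here, read from left to right, is a 1,3-shift of a silyl group from carbon to oxygen. The reactant is a ketone that carries a trimethylsilyl group on the carbon next to its carbonyl carbon. The carbonyl carbon, C5, bears a methyl group and is double-bonded to O6, which has no other substituent. The neighbouring carbon, C7, is a stereocentre with four different substituents: C5, a hydrogen, a cyclopropyl group and the silicon atom Si3. The reacting atoms form a chain of four in the drawn reactant, running O6, C5, C7, Si3, with the oxygen at one end and the silicon at the other. Si3 keeps its three methyl groups on both sides of the arrow. The cyclopropyl ring, three carbon atoms attached to C7 by a single bond, stays intact as drawn, and the methyl group on C5 and the hydrogen on C7 also stay on their carbons. Both molecules are neutral and have the same atoms, which makes them isomers. In the same step, C5-O6 drops to a single bond and C7-C5 rises to a double bond. The product is a silyl enol ether. New in it are the link from O6 to the silicon atom and the double bond between the two carbons, and the stereocentre of the reactant is gone. The methyl group and the cyclopropyl group stand on the same side of that double bond as drawn. Counted from the reactant at its lowest located minimum; in this class one molecule passes through the saddle point; all at B3LYP-D3(BJ)/def2-SVP in the gas phase, the geometries and harmonic frequencies too. Zero-point energy is what a molecule's vibrations keep at absolute zero; a barrier takes in its change from starting point to saddle point. 31.8 kcal/mol in electronic energy, 30.6 kcal/mol with zero-point energy: a correction of -1.2 kcal/mol. Four in five of 135 counted reactions of the class show a correction from -1.2 kcal/mol to -0.8 kcal/mol, median -1.0 kcal/mol. Among these reactions a correction of -1.0 kcal/mol brought the electronic barrier to the one with zero-point energy, within a margin of 0.2 kcal/mol, in at least four cases in five. What the median correction gives here, 30.8 kcal/mol, misses the computed 30.6 kcal/mol by 0.2 kcal/mol: inside the margin.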